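Bonds to make and break in `CC[C@@H:2]([C:5](C)=[O:1])[Si:6](C)(C)C>>CC/[CH:2]=[C:5](/C)[O:1][Si:6](C)(C)C`: Si6-O1 has to be made, and Si6-C2 has to be broken. The step drawn here, read from left to right, is a 1,3-shift of a silyl group from carbon to oxygen.

Left side. The reactant `CC[C@@H:2]([C:5](C)=[O:1])[Si:6](C)(C)C` is a ketone: C5 is the carbonyl carbon, double-bonded to O1, and it also carries a methyl group and C2. C2 carries four different partners: a hydrogen, an ethyl group, C5 and Si6. It is a stereocentre, with one configuration drawn. Si6 is the silicon of a trimethylsilyl group, with C2 as its fourth partner, and O1 has C5 as its one partner.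

Right side. The product `CC/[CH:2]=[C:5](/C)[O:1][Si:6](C)(C)C` is a silyl enol ether. Si6 has O1 as its fourth partner, and O1 bridges Si6 and C5. C5-O1 drops to a single bond. C2-C5 rises to a double bond. C2 is now an alkene carbon bearing a hydrogen and the ethyl group, and C5 is an alkene carbon bearing the methyl group and O1. The double bond is drawn with a fixed geometry: the ethyl group on C2 stands on the same side as O1 on C5, opposite the methyl group. The stereocentre at C2 has no counterpart on this side.

Electronic energies in the gas phase are used throughout; both levels are run on one set of geometries, from B3LYP-D3(BJ)/def2-SVP; each reaction energy is taken between the reactant and the product, each at its lowest located minimum. The reaction energy of this step is -8.8 kcal/mol at B3LYP-D3(BJ)/def2-SVP, -10.3 kcal/mol at ωB97M-V/def2-TZVP; the shift is -1.5 kcal/mol. Over 203 counted steps of this class, the median shift is -1.8 kcal/mol, with eight of ten between -2.6 kcal/mol and -0.4 kcal/mol; this step, one of those counted, lies inside that span. For a further step in this class, the class's rule gives that step's reaction energy at ωB97M-V/def2-TZVP as the one at B3LYP-D3(BJ)/def2-SVP less 1.8 kcal/mol, give or take 1.4 kcal/mol, that span's farthest reach from its median; it is the shift's spread that the margin measures: how near either level comes to the true value is another matter. This step by the rule: -8.8 kcal/mol less 1.8 kcal/mol comes to -10.6 kcal/mol; at ωB97M-V/def2-TZVP the calculation gives -10.3 kcal/mol; the two values lie 0.3 kcal/mol apart, inside the margin.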